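`Nc1[cH:5][cH:3][n:1][nH:2]1`

Look at the small ring in which everything happens: C5, H5 and C3, a ring of three atoms at the saddle point, with the hydrogen bridging two neighbouring carbons. You start from `Nc1[cH:5][cH:3][n:1][nH:2]1`, a five-membered ring with two adjacent nitrogens, an amino group outside it, and H5 on C5. You end at `NC1=[C+:5][CH2:3][N-:1][NH:2]1`. What has to happen between the two drawings? C5-H5 breaks and C3-H5 forms. That is a hydrogen stepping from one carbon to the carbon next door. Read the product as drawn: C3 now carries two hydrogens, C5 carries none and bears a formal positive charge, and N1 bears a formal negative charge.

How high does the molecule have to climb for such a shift, and how much of that climb does it get back on the product side? And the question for today: how much does the answer depend on who is asked? Before any energy, the convention: the level is B3LYP-D3(BJ)/def2-SVP in the gas phase and the energies are given in electronic energy, unless something else is named; a barrier is counted from the minimum at the reactant end of the path. All the structures along this path were optimised there; the other levels only re-evaluate the energy on them.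

For the geometry's own level the calculation gives a barrier of 84.8 kcal/mol in electronic energy above the minimum at the reactant end of the path at B3LYP-D3(BJ)/def2-SVP in the gas phase. On the other side of the saddle point it gives a reaction energy of 81.3 kcal/mol in electronic energy between the minima at the two ends of the path at B3LYP-D3(BJ)/def2-SVP in the gas phase.

Now change the level, one functional after another. Take away the dispersion term and keep the same basis set. What happens? Here going from B3LYP-D3(BJ)/def2-SVP to B3LYP/def2-SVP//B3LYP-D3(BJ)/def2-SVP, in electronic energy in the gas phase, moves the barrier, counted from the minimum at the reactant end of the path, by 0.0 kcal/mol, which counts as about the same. Next, a different functional with the other basis set: going from B3LYP-D3(BJ)/def2-SVP to M06-2X/def2-TZVP//B3LYP-D3(BJ)/def2-SVP, in electronic energy in the gas phase, moves the barrier, counted from the minimum at the reactant end of the path, by 0.7 kcal/mol, which counts as about the same. For the product side this level gives a reaction energy of 81.6 kcal/mol in electronic energy between the minima at the two ends of the path at M06-2X/def2-TZVP//B3LYP-D3(BJ)/def2-SVP in the gas phase. The third functional uses that same basis set, and going from B3LYP-D3(BJ)/def2-SVP to ωB97M-V/def2-TZVP//B3LYP-D3(BJ)/def2-SVP, in electronic energy in the gas phase, lowers the barrier, counted from the minimum at the reactant end of the path, by 1.2 kcal/mol. Its answer for the product side is a reaction energy of 79.5 kcal/mol in electronic energy between the minima at the two ends of the path at ωB97M-V/def2-TZVP//B3LYP-D3(BJ)/def2-SVP in the gas phase.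

Write the four barriers side by side in your notes: with the saddle point and the minima on both sides kept as optimised at B3LYP-D3(BJ)/def2-SVP, the barrier in electronic energy above the minimum at the reactant end of the path in the gas phase comes to 84.8 kcal/mol at B3LYP/def2-SVP, 85.5 kcal/mol at M06-2X/def2-TZVP, 83.6 kcal/mol at ωB97M-V/def2-TZVP and 84.8 kcal/mol at B3LYP-D3(BJ)/def2-SVP.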